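The four-membered ring of the lactone in the reaction `C=[C:8]1[C:7](=O)[O:9][C@H:1]1C>>C=[C:8]=[CH:1]C.O=[C:7]=[O:9]` carries a methyl group and a hydrogen on C1 and an exocyclic methylene group on C8. In this step, as in every member of its class, a carbon-carbon bond breaks, a carbon-oxygen bond breaks, a carbon-carbon single bond becomes a double bond and a carbon-oxygen single bond becomes a double bond; the members are steps that start from one molecule, all from two public data sets and recomputed here. The sorting looks at the changing bonds and at which of them share an atom, at nothing beyond in the molecule; the members hold up to 9 non-hydrogen atoms. The reactant is a beta-lactone. Its ring runs from C1 through O9, C7 and C8 back to C1. C7 is the carbonyl carbon of the ester group, O9 is the ring oxygen that links C7 to C1, and a single bond joins C1 to C8. C1 is a stereocentre, and C8 is bonded to C1, to C7 and, by a double bond, to the methylene carbon. The step takes one molecule to two. C7-C8 breaks, the bond between the carbonyl carbon and the alkene carbon of the ring, and C1-O9 breaks, the bond between the ring oxygen and the carbon that bears the methyl group. These are opposite edges of the ring, and they leave C1 with C8 and C7 with O9. C1-C8 rises to a double bond, and C7-O9 rises to a double bond. The new molecules are an allene, in which C8 is doubly bonded to both C1 and the methylene carbon and C1 bears one hydrogen and the methyl group, and carbon dioxide, in which C7 is doubly bonded to both its oxygens. The geometries come from B3LYP-D3(BJ)/def2-SVP; the barriers, electronic energies in the gas phase, count from the minimum at the reactant end of the path. -0.7 kcal/mol: by so much this step's barrier moves from B3LYP/def2-SVP, 45.1 kcal/mol, to B3LYP-D3(BJ)/def2-SVP, 44.4 kcal/mol. For that change the class's median is -0.5 kcal/mol over 99 steps computed alike; eight of ten lie between -0.8 kcal/mol and -0.2 kcal/mol; this step lies inside that span. What carries over to a next step computed alike is the barrier at B3LYP/def2-SVP plus the class's median, with an allowance of 0.3 kcal/mol, as an estimate of the barrier at B3LYP-D3(BJ)/def2-SVP: eight of ten or more of the counted steps lay inside. Left as it stands, this step's 45.1 kcal/mol at B3LYP/def2-SVP lies 0.7 kcal/mol from its barrier at B3LYP-D3(BJ)/def2-SVP; the class's median added gives a sum of 44.6 kcal/mol, 0.2 kcal/mol away: within the allowance. This step is itself among the 99 steps counted.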